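In `[CH3:8][OH:3].c1coc([C:6](C2CC2)=[O:1])c1>>[CH2:8]=[O:3].c1coc([C@H:6](C2CC2)[OH:1])c1`, H8-C6 forms, H3-O1 forms, H8-C8 breaks and O3-H3 breaks. As drawn, from left to right, this step is an uncatalysed transfer of two hydrogens from an alcohol to a carbonyl group. The alcohol is methanol, in which C8 carries O3, H8 and two further hydrogens, and O3 carries H3. The carbonyl partner is a ketone: C6 is double-bonded to O1 and joined to a cyclopropyl ring and to a furan ring, at the furan carbon next to the ring oxygen. The furan ring has five atoms, one of them oxygen, and the cyclopropyl ring has three carbons. H8 passes from C8 to C6, and H3 passes from O3 to O1. C8-O3 rises to a double bond, giving formaldehyde, `[CH2:8]=[O:3]`. C6-O1 drops to a single bond, giving the alcohol `[OH:1][C@H:6](c1ccco1)C1CC1`, in which O1 carries the former H3. In this product C6 bears four different groups, namely the former H8, the hydroxyl group, the cyclopropyl ring and the furan ring, and it is a stereocentre drawn with one configuration. The zero of every barrier is the separated molecules; every barrier here is an electronic energy at B3LYP-D3(BJ)/def2-SVP; every structure stays as optimised in the gas phase; a solvent model changes the energy alone. From a conductor-like polarizable continuum model of acetonitrile to the SMD (solvation model based on density) continuum model of acetonitrile this step's barrier goes from 29.4 kcal/mol to 28.6 kcal/mol; that makes a shift of -0.8 kcal/mol. Across the 249 steps counted in this class, this change of model moves the barrier by -0.8 kcal/mol in the median; -1.0 kcal/mol to -0.5 kcal/mol covers eight of ten steps; this step belongs to those counted and lies within that span. When a further step of the class is taken up, its barrier in the conductor-like model of acetonitrile less 0.8 kcal/mol stands for the one in the SMD model of acetonitrile, in most cases within 0.3 kcal/mol, the span's greatest distance from the median; the margin takes up the spread of the shift: how near a continuum model comes to a real solvent is another matter. Put to this step, the rule gives 29.4 kcal/mol less 0.8 kcal/mol, or 28.6 kcal/mol: to the tenth the barrier computed in the SMD model of acetonitrile; with nothing taken off the gap would be 0.8 kcal/mol.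

How often such an estimate holds was counted on some computed cases of the class; for further cases it may hold less often.

On the same geometries the more reliable ωB97M-V/def2-TZVP puts this step's gas-phase barrier 8.6 kcal/mol higher than B3LYP-D3(BJ)/def2-SVP does.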